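One bond has to break in `COC[C@@H:9]1[C:5](=O)[C:2](OC)=[C:1]1OC>>COC/[CH:9]=[C:1](/OC)[C:2](OC)=[C:5]=O`: C5-C9. Three others change order along the way: C5-C2 rises to a double bond, C1-C9 rises to a double bond, and C2-C1 drops to a single bond. On the left, C9, C5, C2 and C1 make up a four-membered ring. C5 carries the carbonyl oxygen, C2 and C1 each carry a methoxy group, and C9 carries a methoxymethyl group. The step drawn here, read from left to right, is an electrocyclic ring opening of a cyclobutenone to a vinylketene.

The saddle point and the minima on both sides were optimised at B3LYP-D3(BJ)/def2-SVP, and every other level used here is a single point on those geometries. What does the barrier come to at the geometry's own level? What number does each of the other levels give for this same saddle point, and how far apart do those numbers lie?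

What follows is electronic energy at B3LYP-D3(BJ)/def2-SVP in the gas phase wherever nothing else is named, with each barrier counted from the reactant at its lowest located minimum. The step costs a 28.8 kcal/mol barrier in electronic energy above the reactant at its lowest located minimum at B3LYP-D3(BJ)/def2-SVP in the gas phase. What happens when the basis set is swapped on those geometries? The calculation gives a 27.5 kcal/mol barrier in electronic energy above the reactant at its lowest located minimum at B3LYP-D3(BJ)/6-31G(d)//B3LYP-D3(BJ)/def2-SVP in the gas phase. Keeping that basis set and turning to another method, the next single point has a 32.4 kcal/mol barrier in electronic energy above the reactant at its lowest located minimum at M06-2X/6-31G(d)//B3LYP-D3(BJ)/def2-SVP in the gas phase. Back on the basis set of the geometry, a third single point gives a 35.4 kcal/mol barrier in electronic energy above the reactant at its lowest located minimum at ωB97X-D/def2-SVP//B3LYP-D3(BJ)/def2-SVP in the gas phase. The last one changes both method and basis set and comes to a 31.9 kcal/mol barrier in electronic energy above the reactant at its lowest located minimum at ωB97M-V/def2-TZVP//B3LYP-D3(BJ)/def2-SVP in the gas phase.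

What does it cost to go from the ring `COC[C@@H]1C(=O)C(OC)=C1OC` to the open chain `COC/C=C(/OC)C(=C=O)OC`? The geometry's own level has a 15.1 kcal/mol reaction energy in electronic energy between the separate, relaxed molecules of the two sides at B3LYP-D3(BJ)/def2-SVP in the gas phase. Taken in the same sequence, the first single point gives a 15.3 kcal/mol reaction energy in electronic energy between the separate, relaxed molecules of the two sides at B3LYP-D3(BJ)/6-31G(d)//B3LYP-D3(BJ)/def2-SVP in the gas phase. Next comes a 16.3 kcal/mol reaction energy in electronic energy between the separate, relaxed molecules of the two sides at M06-2X/6-31G(d)//B3LYP-D3(BJ)/def2-SVP in the gas phase. The third single point has a 19.7 kcal/mol reaction energy in electronic energy between the separate, relaxed molecules of the two sides at ωB97X-D/def2-SVP//B3LYP-D3(BJ)/def2-SVP in the gas phase. The last one gives a 17.0 kcal/mol reaction energy in electronic energy between the separate, relaxed molecules of the two sides at ωB97M-V/def2-TZVP//B3LYP-D3(BJ)/def2-SVP in the gas phase.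

Now back to the barrier, with each single point held against the level that produced the geometries. Starting with the swapped basis set, set against B3LYP-D3(BJ)/def2-SVP, B3LYP-D3(BJ)/6-31G(d)//B3LYP-D3(BJ)/def2-SVP lowers the barrier, counted from the reactant at its lowest located minimum, by 1.3 kcal/mol, both in electronic energy in the gas phase. For the next single point, set against B3LYP-D3(BJ)/def2-SVP, M06-2X/6-31G(d)//B3LYP-D3(BJ)/def2-SVP raises the barrier, counted from the reactant at its lowest located minimum, by 3.6 kcal/mol, both in electronic energy in the gas phase. For the third, set against B3LYP-D3(BJ)/def2-SVP, ωB97X-D/def2-SVP//B3LYP-D3(BJ)/def2-SVP raises the barrier, counted from the reactant at its lowest located minimum, by 6.6 kcal/mol, both in electronic energy in the gas phase. And for the last, set against B3LYP-D3(BJ)/def2-SVP, ωB97M-V/def2-TZVP//B3LYP-D3(BJ)/def2-SVP raises the barrier, counted from the reactant at its lowest located minimum, by 3.2 kcal/mol, both in electronic energy in the gas phase.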